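Which bonds have to be broken and made in `COC(OC)[C:7]1=[CH:6][S:8][C@H:2]1C>>COC(OC)/[C:7]([CH:6]=[S:8])=[CH:2]\C`, and what barrier does the calculation give for this step? As drawn, from left to right, this step is a four-electron ring opening of a 2H-thiete. The bond that has to break is S8-C2, one of the four bonds of the ring in the reactant, `COC(OC)[C:7]1=[CH:6][S:8][C@H:2]1C`. That ring runs through C7, C6, S8 and C2. C7 and C6 share the ring's double bond, C6 carries one hydrogen, and S8 links C6 to C2. C2 is a stereocentre and bears a methyl group and one hydrogen. C7 bears a dimethoxymethyl group, a carbon with two methoxy groups and one hydrogen. In the open-chain product, `C/[CH:2]=[C:7](/[CH:6]=[S:8])C(OC)OC`, S8-C6 rises to a double bond, C7-C2 rises to a double bond, and C6-C7 drops to a single bond. S8 now ends the chain as a thiocarbonyl sulfur, and C2 is an alkene carbon with its methyl group on the same side of the new double bond as the dimethoxymethyl group on C7. On geometries from B3LYP-D3(BJ)/def2-SVP throughout: electronic energies in the gas phase, with barriers from the reactant at its lowest located minimum. This step's barrier is 20.8 kcal/mol at B3LYP-D3(BJ)/def2-SVP and 27.0 kcal/mol at ωB97M-V/def2-TZVP: it moves by +6.2 kcal/mol. The 106 steps of its class computed alike show +6.3 kcal/mol in the median for that change, eight of ten between +5.5 kcal/mol and +7.8 kcal/mol: this step lies inside that span. Take what B3LYP-D3(BJ)/def2-SVP gives for the barrier of a next step computed alike, add the class's median, and the result estimates the ωB97M-V/def2-TZVP barrier within an allowance of 1.5 kcal/mol: in the class itself that held for eight of ten or more of the steps. With no median added, this step's two barriers, 20.8 kcal/mol and 27.0 kcal/mol, are 6.2 kcal/mol apart; after the median is added the sum, 27.1 kcal/mol, stands 0.1 kcal/mol away, within the allowance. This step is one of the 106 steps counted.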